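Take the bonds that form and break in `[Ni:1]([Br:2])([CH2:4][CH2:5]c1cc(ccc1S(=O)(N1CCCC1)=O)-n1c([nH]c(=O)cn1)=O)<-[C:3]1N(C(=C(C)N1C)C)C>>[NiH:1]<-1([Br:2])(<-[CH2:4]=[CH:5]1c1c(S(=O)(=O)N2CCCC2)ccc(-n2c(=O)[nH]c(cn2)=O)c1)<-[C:3]1N(C)C(C)=C(N1C)C`. As drawn, Ni1-H5 forms, and C5-H5 breaks; C5 joins Ni1 as part of the bound alkene. The change drawn is a beta-hydride elimination at nickel. Arrows in the drawing mark ligand atoms that lend electrons to the metal, and arrows from neighbouring carbons stand for one side-on hold. The coordinates and energies are those of OrbMol v2 (a neural network potential). What sits on the metal? In the starting complex Ni1 holds a tetramethyl imidazolylidene carbene and bromide. It is not drawn, but at the start H5 and C5 are already held by Ni1, an agostic contact. The alkyl chain on Ni1 runs through C4 to C5, and C5 bears an aryl ring that carries a pyrrolidine sulfonamide and a triazinedione ring. In the final form, the hydride H5, bromide Br2 and the carbene carbon C3 are all bonded to Ni1, alongside the alkene unit of C4 and C5.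

The forecaster had the drawing, the kind of step, the method and a note on the starting form, and no number. The forecaster took the start to lie well along the path, with the contact from C5-H5 already filling the open site on Ni1, and with H5 needing only a short slide from C5 to the metal. It judged that the climb stayed low on account of a fairly weak nickel-carbon framework, a benzylic C5 whose aryl ring stabilised the growing alkene, and a strongly donating carbene that weakened Ni1-C4. It added that the electron-poor sulfonamide made C5-H5 somewhat easier to polarise. Against this it set the crowding of the aryl group as C5 moved toward planarity, the scant help that bromide gave the new hydride, and the stabilisation the start already drew from its strong donation into nickel. Breaking C5-H5 therefore cost something, it concluded, though the bonding of H5 to Ni1 repaid most of that cost. It settled on a small barrier and a saddle point late in geometry, with Ni1-H5 already almost a full bond.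

How does the geometry travel along the step? C5-H5 is 1.22 Å in the starting form. Ni1-C5 is 2.10 Å in the starting form. Ni1-H5 passes from 1.62 Å through 1.44 Å at the top of the barrier to 1.43 Å, and C4-C5 passes from 1.48 Å through 1.40 Å at the top of the barrier to 1.36 Å. The guess for Ni1-H5 in the transition structure, 1.47 Å, proved 0.03 Å too long. Ni1-C4 passes from 1.88 Å in the starting form to 1.99 Å at the top of the barrier, and Ni1-Br2 is 2.30 Å in the starting form, 2.36 Å at the top of the barrier and 2.40 Å in the final form. Ni1-C3 stands at 1.90 Å at the top of the barrier, against 1.95 Å in the starting form and 1.87 Å in the final form. The saddle-point length of C5-H5 is left out, as the method fixes it less well. On Ni1, C4 lies opposite C3 at the start and the former H5 opposite Br2 at the end, and no rearranged form was computed.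

OrbMol v2 was fitted to ωB97M-V/def2-TZVPD, and a small network taught at that level on similar steps corrected its electronic energies. The complex was taken as a singlet throughout. The zero is the starting minimum, with gas-phase electronic energy, save where noted. The step takes a climb of 2.6 kcal/mol in electronic energy to the saddle point. The barrier is that of a single starting conformer. The guess for the barrier in electronic energy, 6.5 kcal/mol, turned out 3.9 kcal/mol too high. The same saddle point gives 2.3 kcal/mol as the free energy of activation at 298 K and one atmosphere (low modes treated after Grimme). Thermal terms come from the potential without the correction. What is the net energy change? End minus start comes to 0.9 kcal/mol in electronic energy, and the two count as level, and the free energy of the step at 298 K comes to 0.6 kcal/mol. In one direction, forward or back, the barrier lies near the method's error. Zero-point energy is missing from the electronic energies, while a hydrogen moves in this step. Only this one step of the cycle was calculated.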